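`C1C[C:6](=[O+:5][O-:3])C1.COC(=O)C(C)(C)[SH:4]`

Two methylene groups flank C6 and a double bond joins it to O5, which bears O3, while S4 carries H4 and sits on a carbon that holds two methyl groups and a methyl ester group: `C1C[C:6](=[O+:5][O-:3])C1.COC(=O)C(C)(C)[SH:4]>>COC(=O)C(C)(C)[S:4][C:6]1([O:5][OH:3])CCC1`. As drawn, from left to right, this step is an addition of the S-H bond of a single thiol molecule across a carbonyl oxide, computed in the gas phase. The left side holds two molecules, the carbonyl oxide `[O-:3][O+:5]=[C:6]1CCC1`, whose carbon skeleton is a four-membered ring, and the thiol `COC(=O)C(C)(C)[SH:4]`. The right side holds one molecule, `COC(=O)C(C)(C)[S:4][C:6]1([O:5][OH:3])CCC1`. In the carbonyl oxide, O5 bears a formal positive charge and the terminal O3 a formal negative charge; the product is drawn with no formal charges. On the product side, C6-S4 and O3-H4 are new bonds, and S4-H4 is gone. H4 passes from S4 to O3. C6-O5 drops to a single bond. C6, drawn with three neighbours in the carbonyl oxide, has four in the product: S4, O5 and the two ring methylene carbons. The two oxygen atoms now make up a hydroperoxy group on C6, and S4 is a sulfide sulfur between two carbons.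

All energies are electronic energies in the gas phase; one set of geometries, optimised at B3LYP-D3(BJ)/def2-SVP, serves both levels; each reaction energy is taken between the separate, relaxed molecules of the two sides. This step's reaction energy reads -42.1 kcal/mol at B3LYP/def2-SVP and -51.8 kcal/mol at B3LYP-D3(BJ)/def2-SVP, a shift of -9.7 kcal/mol. Among the 92 steps counted for this class, the same change of level shifts the reaction energy by -8.5 kcal/mol in the median, by -9.9 kcal/mol to -7.4 kcal/mol in eight of ten; among those counted, this step lies inside that span. As to a further step of the class, its reaction energy at B3LYP/def2-SVP less 8.5 kcal/mol stands for the one at B3LYP-D3(BJ)/def2-SVP, with a margin of 1.4 kcal/mol (how far that span reaches from its median); the margin is on the shift between the two levels alone, not on how accurate either level is. For this step the rule yields -42.1 kcal/mol less 8.5 kcal/mol, that is -50.6 kcal/mol, against -51.8 kcal/mol at B3LYP-D3(BJ)/def2-SVP, a gap of 1.2 kcal/mol, inside the margin; without the median shift the two values lie 9.7 kcal/mol apart.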